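Take `CN(C)C(=O)[CH:9]=[N+:8]=[N-:2].C[C:6]#[CH:7]>>CN(C)C(=O)[C@H:9]1[N:8]=[N:2][C:6](C)=[CH:7]1`. Two bonds have to form, C9-C7 and N2-C6. C9-N8 drops to a single bond, and C7-C6 drops to a double bond. As drawn, from left to right, this step is a 1,3-dipolar cycloaddition of a diazo compound to an alkyne.

In the drawn product a ring of five atoms runs C9, N8, N2, C6, C7. C9 carries the dimethylamide group and a hydrogen, C6 carries the methyl group, and C7 keeps its hydrogen.

All the structures come from one level, B3LYP-D3(BJ)/def2-SVP. The saddle point and the minima on both sides were optimised there, and each further level in this account is a single point on those structures. At that saddle point the reacting atoms form a ring of five atoms. The carbonyl group on C9 is s-trans, with its oxygen on the side of its bond to C9 away from the double bond C9-N8.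

Someone planning this reaction has three questions. How high is the barrier on the way to the ring? What is the energy of the ring relative to the two starting molecules? And how far do those two numbers differ from level to level?

First the terms: unless something else is named, barriers are counted from the separated molecules and given in electronic energy, in the gas phase, at B3LYP-D3(BJ)/def2-SVP. On its own structures, the calculation arrives at a barrier of 16.7 kcal/mol at B3LYP-D3(BJ)/def2-SVP in the gas phase, in electronic energy, above the separated molecules. For the whole step it has a reaction energy of -49.1 kcal/mol at B3LYP-D3(BJ)/def2-SVP in the gas phase, in electronic energy, between the separate, relaxed molecules of the two sides.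

Now the single points, one functional at a time. The first, B3LYP-D3(BJ)/def2-TZVP, keeps the functional of the geometry and changes the basis set. The step now shows a barrier of 19.5 kcal/mol at B3LYP-D3(BJ)/def2-TZVP//B3LYP-D3(BJ)/def2-SVP in the gas phase, in electronic energy, above the separated molecules. Its energy of reaction comes out as a reaction energy of -43.2 kcal/mol at B3LYP-D3(BJ)/def2-TZVP//B3LYP-D3(BJ)/def2-SVP in the gas phase, in electronic energy, between the separate, relaxed molecules of the two sides. Set beside the starting level, going from B3LYP-D3(BJ)/def2-SVP to B3LYP-D3(BJ)/def2-TZVP//B3LYP-D3(BJ)/def2-SVP, in electronic energy in the gas phase, raises the barrier, counted from the separated molecules, by 2.8 kcal/mol.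

A second functional comes with that same basis set: PBE0-D3(BJ)/def2-TZVP. For the ring closure this level yields a barrier of 18.4 kcal/mol at PBE0-D3(BJ)/def2-TZVP//B3LYP-D3(BJ)/def2-SVP in the gas phase, in electronic energy, above the separated molecules. The full step stands at a reaction energy of -53.3 kcal/mol at PBE0-D3(BJ)/def2-TZVP//B3LYP-D3(BJ)/def2-SVP in the gas phase, in electronic energy, between the separate, relaxed molecules of the two sides. Against the starting level, going from B3LYP-D3(BJ)/def2-SVP to PBE0-D3(BJ)/def2-TZVP//B3LYP-D3(BJ)/def2-SVP, in electronic energy in the gas phase, raises the barrier, counted from the separated molecules, by 1.7 kcal/mol.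

The third functional comes with three basis sets, taken one after another. The opening entry is a barrier of 19.4 kcal/mol at M06-2X/6-31G(d)//B3LYP-D3(BJ)/def2-SVP in the gas phase, in electronic energy, above the separated molecules, and beside it stands a reaction energy of -53.8 kcal/mol at M06-2X/6-31G(d)//B3LYP-D3(BJ)/def2-SVP in the gas phase, in electronic energy, between the separate, relaxed molecules of the two sides. For this pair, going from B3LYP-D3(BJ)/def2-SVP to M06-2X/6-31G(d)//B3LYP-D3(BJ)/def2-SVP, in electronic energy in the gas phase, raises the barrier, counted from the separated molecules, by 2.7 kcal/mol.

The next basis set brings a barrier of 21.5 kcal/mol at M06-2X/6-311+G(d,p)//B3LYP-D3(BJ)/def2-SVP in the gas phase, in electronic energy, above the separated molecules, together with a reaction energy of -47.6 kcal/mol at M06-2X/6-311+G(d,p)//B3LYP-D3(BJ)/def2-SVP in the gas phase, in electronic energy, between the separate, relaxed molecules of the two sides. Here, going from B3LYP-D3(BJ)/def2-SVP to M06-2X/6-311+G(d,p)//B3LYP-D3(BJ)/def2-SVP, in electronic energy in the gas phase, raises the barrier, counted from the separated molecules, by 4.8 kcal/mol.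

The final basis set brings a barrier of 23.5 kcal/mol at M06-2X/def2-TZVP//B3LYP-D3(BJ)/def2-SVP in the gas phase, in electronic energy, above the separated molecules, along with a reaction energy of -45.2 kcal/mol at M06-2X/def2-TZVP//B3LYP-D3(BJ)/def2-SVP in the gas phase, in electronic energy, between the separate, relaxed molecules of the two sides. And for this closing level, going from B3LYP-D3(BJ)/def2-SVP to M06-2X/def2-TZVP//B3LYP-D3(BJ)/def2-SVP, in electronic energy in the gas phase, raises the barrier, counted from the separated molecules, by 6.8 kcal/mol.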